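Bonds to make and break, read straight off `CCOC(=O)/[CH:1]=[CH:8]/[CH2:6][O:5][C:9](C)=[CH2:7]>>CCOC(=O)[C@H:1]([CH2:7][C:9](C)=[O:5])[CH:8]=[CH2:6]`: C7-C1 has to form and O5-C6 has to break. As drawn, from left to right, this step is a Claisen-type [3,3]-sigmatropic rearrangement of an allyl vinyl or allyl aryl ether, sulfide or amine. Note to self, start with the reactant. It is an open chain with an ethyl ester at one end. The carbonyl carbon of the ester is attached to C1, and C1 carries one hydrogen and a double bond to C8, drawn E. C8 carries one hydrogen and the methylene C6. C6 is bonded to the ether oxygen O5. O5 is bonded in turn to C9, and C9 carries a methyl group and a double bond to the terminal methylene C7. So there is one alkene unit on each side of the ether oxygen: C8-C1 next to the ester, and C7-C9 at the other end with the methyl group. Four bonds change order besides the two named above. C9-O5 rises to a double bond, and C6-C8 rises to a double bond. C7-C9 drops to a single bond, and C8-C1 drops to a single bond. The ethyl ester and the methyl group on C9 stay attached where they are. New in the product: C1 now bears the ester group, a hydrogen, C7 and C8, four different groups, and it is drawn with a defined configuration. C7 links C1 to the ketone carbon C9, and C8 and C6 make up a terminal vinyl group on C1. At the saddle point the six reacting atoms form a ring, a boat, with the ester carbonyl s-cis to the reacting C8-C1 double bond. Gas phase, electronic energies, barriers from the reactant at its lowest located minimum; the geometries come from B3LYP-D3(BJ)/def2-SVP. At M06-2X/def2-TZVP this step's barrier is 38.1 kcal/mol, at ωB97M-V/def2-TZVP 36.8 kcal/mol: a move by -1.3 kcal/mol. Its class, 2,091 steps computed alike, has a median of -1.1 kcal/mol for that change, with eight of ten from -1.6 kcal/mol to -0.2 kcal/mol: this step lies inside that span. The barrier at M06-2X/def2-TZVP with the class's median added came within 0.9 kcal/mol of the barrier at ωB97M-V/def2-TZVP in eight of ten or more of these steps: allow for as much on a next step of the class. For this step too the sum came within the allowance: 37.0 kcal/mol, 0.2 kcal/mol from its barrier at ωB97M-V/def2-TZVP.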